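Start with what you can read straight off the drawing: `COC(=O)[N:4]=[N+:9]=[N-:6].C[C:8]#[C:2]CO>>COC(=O)[n:4]1[n:9][n:6][c:8](C)[c:2]1CO`. Look at the left-hand molecule first. N4 carries an ester group and is joined to N9, which is joined in turn to N6. N6 carries nothing else: it is the open end of that chain of three nitrogens. N9 bears the positive formal charge and N6 the negative one. Now take the second molecule. C8 and C2 are joined by a triple bond. C8 carries a methyl group and C2 carries a hydroxymethyl group, so each end of the triple bond has one carbon substituent and neither bears a hydrogen.

As drawn, from left to right, this step is a 1,3-dipolar cycloaddition of an azide to an alkyne.

Two bonds form, N4-C2 and N6-C8. Read what they join. N4-C2 ties the nitrogen with the ester group to the carbon with the hydroxymethyl group, and N6-C8 ties the open end of the nitrogen chain to the carbon with the methyl group. On the right of the arrow you see a ring of five atoms that carries all three groups. C2-C8 is drawn as a triple bond on the left and as a ring bond on the right, and you will find N4-N9 and N9-N6 in that ring as well.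

You have the atoms, so walk the path with me from the reactant end to the product end. From here on, energies are given in electronic energy at B3LYP-D3(BJ)/def2-SVP in the gas phase and a barrier is counted from the complex of the two partners, unless something else is named. Also, by bond order is meant the Wiberg bond order in the IAO basis.

How far apart are N4 and C2, and N6 and C8, at a point on the way up? 25% of the way along the stretch of the path in which the bonds change, the electronic energy at B3LYP-D3(BJ)/def2-SVP in the gas phase lies 21.4 kcal/mol above the complex of the two partners; N4-C2 measures 2.34 Å (bond order 0.18), N6-C8 measures 2.19 Å (0.26).

Where does the transition state lie? The transition state is reached at 28% of the stretch of the path in which the bonds change.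

How high is the climb to it? The calculation gives a barrier that comes to 21.5 kcal/mol in electronic energy above the complex of the two partners at B3LYP-D3(BJ)/def2-SVP in the gas phase. Beside it stands a barrier that comes to 24.1 kcal/mol in electronic energy above the complex of the two partners at ωB97M-V/def2-TZVP//B3LYP-D3(BJ)/def2-SVP in the gas phase.

And how far have the bond changes come at that saddle point? Judged by how far the bond changes have come at the transition state, 21% on average (under 40% early, over 60% late), the transition state is early; the per cent of the stretch says where it lies on the way, which is another measure.

The path has a single stage.

What do N4-C2 and N6-C8 look like once you are over the top? 97% of the way along the stretch of the path in which the bonds change, the electronic energy at B3LYP-D3(BJ)/def2-SVP in the gas phase lies 36.7 kcal/mol below the complex of the two partners; N4-C2 measures 1.53 Å (bond order 1.06), N6-C8 measures 1.40 Å (1.20).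

The point at 97% of that stretch is not the path's end: its energy stands 20.8 kcal/mol above the minimum at the product end of the path. The step carries a reaction energy of -57.5 kcal/mol in electronic energy between the minima at the two ends of the path at B3LYP-D3(BJ)/def2-SVP in the gas phase.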